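The isopropyl member: `CC(C)[N+:2](=[CH2:7])[CH-:6][CH:10]=[C:3](C)[CH3:5]>>CC(C)[N:2]([CH3:7])/[CH:6]=[CH:10]\[C:3](C)=[CH2:5]`. The 4-nitrophenyl member: `C[C:3](=[CH:10][CH-:6][N+:2](c1ccc([N+](=O)[O-])cc1)=[CH2:7])[CH3:5]>>C[C:3](/[CH:10]=[CH:6]\[N:2](c1ccc([N+](=O)[O-])cc1)[CH3:7])=[CH2:5]`. The two reactions shown share their class: either one, taken from left to right as drawn, is a [1,6] shift of hydrogen from a methyl group, cis to the dipole on the far carbon of the vinyl group, to the methylene end of a vinyl azomethine ylide, giving an N-methyl-1-aminodiene.

One group separates the two members, the group on N2: an isopropyl group in the isopropyl member, a 4-nitrophenyl group in the 4-nitrophenyl member. On the left-hand side of each reaction stands the ylide: N2 carries a formal positive charge and a double bond to the methylene carbon C7, C6 carries a formal negative charge, and C3 bears the methyl carbon C5 with its hydrogen H5. On the right-hand side stands the aminodiene, with the formal charges on N2 and C6 gone and C7 now a methyl carbon on N2. The right-hand side has the H5-C7 bond, which the left-hand side lacks, and H5-C5 is lost. C5-C3 rises to a double bond, as does C10-C6; C3-C10 drops to a single bond, as does N2-C7. The changed group stands on N2 on both sides: on an atom whose bond to C7 changes, and next to C7, the carbon that bears H5 on the right-hand side. Four bonds lie between N2 and C5, the carbon that bears H5 on the left-hand side. In the 4-nitrophenyl member a ring carbon is the atom bound to N2, and the nitro group stands para to it.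

Which member has the lower, that is the more negative, reaction energy is said only for differences above 1.0 kcal/mol; the four numbers rest on the structures optimised at B3LYP-D3(BJ)/def2-SVP; only the level changes; the reaction energies stay electronic and in the gas phase; right-hand side less left-hand side, taken between the reactant and the product, each at its lowest located minimum: that is either member's reaction energy. The isopropyl member has a reaction energy of -20.6 kcal/mol at M06-2X/def2-TZVP, the 4-nitrophenyl member one of -32.1 kcal/mol, so that the 4-nitrophenyl member lies 11.5 kcal/mol lower. At ωB97M-V/def2-TZVP the isopropyl member shows a reaction energy of -22.6 kcal/mol, the 4-nitrophenyl member one of -33.2 kcal/mol; the two differ by 10.6 kcal/mol, with the 4-nitrophenyl member the lower. The difference, the 4-nitrophenyl member's reaction energy less the isopropyl member's, is itself a reaction energy: that of a formal exchange, the 4-nitrophenyl member's reaction run forwards and the isopropyl member's run backwards. Putting ωB97M-V/def2-TZVP in place of M06-2X/def2-TZVP shifts the isopropyl member's reaction energy by -2.0 kcal/mol and the 4-nitrophenyl member's by -1.1 kcal/mol; that takes the difference from -11.5 kcal/mol to -10.6 kcal/mol: a change of 0.9 kcal/mol. The count for this class covers 58 pairs built from 63 reactions: a pair's difference changes by a median of 0.5 kcal/mol, against 1.4 kcal/mol for a reaction energy alone, both as sizes; in eight pairs out of ten the change is 1.1 kcal/mol or less; a lower member can be named at M06-2X/def2-TZVP in 51 pairs: at ωB97M-V/def2-TZVP the same member is lower in 49, the other in none, and the call is too close in 2; this pair is one of the pairs counted for the class. If a further pair from the class is to be judged, take the difference at ωB97M-V/def2-TZVP to be its value at M06-2X/def2-TZVP: within 1.1 kcal/mol of that value eight times out of ten; the ranking is kept in 49 of 51 ranked pairs; for a single reaction energy the median shift is 1.4 kcal/mol: at least twice a difference's 0.5 kcal/mol; the accuracy of either level is not what these counts test. The rule, applied to this pair, misses by 0.9 kcal/mol, within the 1.1 kcal/mol allowed; and the 4-nitrophenyl member keeps the lower reaction energy from M06-2X/def2-TZVP to ωB97M-V/def2-TZVP.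

How often such an estimate holds was counted on some computed cases of the class; for further cases it may hold less often.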